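I begin with what the forecaster could see. It had the two drawn structures, `[CH2:7]=[CH:3][CH2:2][O:8][C:9](=[CH2:5])c1cc(F)cc(F)c1` and `C=CCCC(=O)c1cc(F)cc(F)c1`, the list of bonds that change, the chair shape that was asked about, and the level and medium. It had no energy, no length and no bond order from any calculation.

I read the drawing myself. O8 links the allyl carbon C2 to C9. C9 carries the difluorophenyl ring and the methylene end C5. On the allyl side C2 is joined to C3 and C3 to the methylene end C7. O8-C2 breaks. C5-C7 forms. C9-O8 rises to a double bond. C2-C3 rises to a double bond. C5-C9 drops to a single bond. C3-C7 drops to a single bond. The reacting atoms make a ring of six atoms at the saddle point, in the chair shape.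

Now the forecaster's reasoning. The forecaster pictured one cyclic shift in which the allyl fragment migrates from oxygen to carbon. The forecaster thought that the only substituent of consequence was the aryl ring on C9. It reasoned that this ring would conjugate with the developing carbonyl, so the barrier should come out somewhat under that of the unsubstituted parent ether. The fluorine atoms were thought to pull electrons inductively from their meta positions, and the forecaster judged that effect to be weak. For the geometry the forecaster expected a long forming carbon-carbon contact and a stretched carbon-oxygen bond. The forecaster assumed that both bonds would stand somewhere near the middle of their change. Its guess for the look of the transition state was central.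

I turn to the calculation, geometry before energy. As for the course of the reaction, the path has a single stage. I take the new carbon-carbon bond. The optimised saddle point has C5-C7 at 2.31 Å at the transition state. The forecast of 2.30 Å for C5-C7 was 0.01 Å too short, which counts as a hit. For scale, the finished bond appears as C5-C7 at 1.55 Å at the product end of the path.

Then the bond to oxygen. It starts as O8-C2 at 1.43 Å at the reactant end of the path. At the top of the path I find O8-C2 at 1.88 Å at the transition state. On this second distance, the forecast of 1.95 Å for O8-C2 was 0.07 Å too long, which counts as a hit.

Next the energy, and I fix the convention once: the level is ωB97X-D/def2-TZVP//B3LYP-D3(BJ)/def2-SVP in the gas phase and the energies are given in electronic energy, unless something else is named; a barrier is counted from the reactant at its lowest located minimum. How high is the climb? The functionals spread out: keeping the structures of the saddle point and of the minima on both sides as B3LYP-D3(BJ)/def2-SVP gave them, the barrier in electronic energy above the reactant at its lowest located minimum in the gas phase is 23.9 kcal/mol at B3LYP-D3(BJ)/def2-SVP, 28.6 kcal/mol at M06-2X/6-311+G(d,p), 29.6 kcal/mol at M06-2X/def2-TZVP, 25.4 kcal/mol at PBE0-D3(BJ)/def2-TZVP and 29.2 kcal/mol at ωB97X-D/def2-TZVP. Regarding that height, the blind forecast of 27.5 kcal/mol for the barrier in electronic energy above the reactant at its lowest located minimum at ωB97X-D/def2-TZVP//B3LYP-D3(BJ)/def2-SVP in the gas phase was 1.7 kcal/mol too low, which counts as a hit. The far side of the step lies at a reaction energy of -21.5 kcal/mol in electronic energy between the separate, relaxed molecules of the two sides at ωB97X-D/def2-TZVP//B3LYP-D3(BJ)/def2-SVP in the gas phase. What does a continuum around the molecule do? For the polar medium, going from the gas phase to the SMD (solvation model based on density) continuum model of acetonitrile at B3LYP-D3(BJ)/def2-SVP, in electronic energy, lowers the barrier, counted from the reactant at its lowest located minimum, by 1.1 kcal/mol. For the other medium, going from the gas phase to the SMD (solvation model based on density) continuum model of toluene at B3LYP-D3(BJ)/def2-SVP, in electronic energy, moves the barrier, counted from the reactant at its lowest located minimum, by 0.7 kcal/mol, which counts as about the same.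

Last question: how far have the bonds come at the saddle point? One convention again: the charges are IAO charges and the bond orders are of Wiberg's kind, in the IAO basis, at B3LYP-D3(BJ)/def2-SVP. The ring shows a C5-C7 bond order of 0.33 at the transition state and an O8-C2 bond order of 0.48. The four bonds that only change order come next. I find a C9-O8 bond order of 1.32 and a C2-C3 bond order of 1.36. Beside them stand a C5-C9 bond order of 1.47 and a C3-C7 bond order of 1.55. As a share of the whole change, on average the two forming and breaking bonds stand at 41% of their change in bond order. Where that places the saddle point on the path: the blind forecast that the transition state would be central holds: this is a central transition state.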